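I read the drawn structures first. The isopropenyl member is `[H]/N=[C:9](\C)[CH2:7][CH:6](C(=C)C)[NH2:3]`. The hydrogen member is `[H]/N=[C:9](\C)[CH2:7][CH2:6][NH2:3]`. In each, C9 is the imine carbon and carries a methyl group. C7 is a methylene group bonded to C9 and to C6. C6 carries the amino nitrogen N3. The products are an alkene and `[H]/N=[C:9](\C)[NH2:3]`. I list the changes between the two drawings. C9-N3 forms. C9-C7 breaks. N3-C6 breaks. C6-C7 rises to a double bond. The reacting atoms are C9, C7, C6 and N3, a ring of four atoms at the transition state.

What is changed? Only the group on C6. It is a hydrogen in one member and an isopropenyl group in the other. The change sits directly on an atom that gives up a bond, the one to N3. It sits next to C7, and further from C9.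

Now the expectation from the structures alone. The forecaster reasoned that whatever cationic, radical or unsaturated character builds on C6 would be spread into the isopropenyl double bond. It reasoned that the bond from C6 to nitrogen would be allylic and weakened in the reactant. It expected the developing double bond to be conjugated with the substituent at the saddle point, and it thought that part of the stabilisation of the diene would be felt there. The forecaster judged that the added group should not obstruct the closure of N3 onto C9. The forecaster expected the isopropenyl member to have the clearly lower barrier.

I need energies now, and energies are given in electronic energy at B3LYP-D3/TZVP in the gas phase, unless something else is named, and a barrier is counted from the reactant as the data set optimised it on its own. The energies are the RGD1 data set's own, at B3LYP-D3/TZVP; the set assigned each saddle point to its reaction with a trained classifier and reports no path followed from any of them at a DFT level; bond orders and charges are ours, at B3LYP-D3(BJ)/def2-SVP on the data set's geometries. On which member comes out below: the blind forecast that the isopropenyl member would have the lower barrier holds: the barrier in electronic energy at B3LYP-D3/TZVP in the gas phase (above the reactant as the data set optimised it on its own) for the isopropenyl member, 67.5 kcal/mol, is lower than that for the hydrogen member, 69.8 kcal/mol. I put the two barriers side by side: the barrier in electronic energy at B3LYP-D3/TZVP in the gas phase (above the reactant as the data set optimised it on its own) of the isopropenyl member lies 2.3 kcal/mol below that of the hydrogen member. As for the size of the gap, the blind forecast of 6.0 kcal/mol for the gap by which the isopropenyl member would lie below the other, both barriers taken in electronic energy at B3LYP-D3/TZVP in the gas phase (above the reactant as the data set optimised it on its own), came out 3.7 kcal/mol too large.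

Next I look at each saddle point. For bond changes and charges, by bond order is meant the Wiberg bond order in the IAO basis, by charge the IAO charge, at B3LYP-D3(BJ)/def2-SVP on the data set's geometries. The group stands on C6. I ask about the bond from C6 to N3: C6-N3 at the transition state of the hydrogen member, 1.74 Å, is shorter than N3-C6 at the transition state of the isopropenyl member, 1.97 Å. Then the carbon-carbon bond at C9: C9-C7 at the transition state of the isopropenyl member, 1.73 Å, is shorter than C7-C9 at the transition state of the hydrogen member, 2.17 Å. Some things I can set aside, as the two members are about the same in the C9-N3 distance and the charge on C9, all at the transition state.

Within the isopropenyl member, N3-C6 is further along than C9-C7 at the transition state of the isopropenyl member, and at the transition state of the isopropenyl member, N3-C6 is less advanced than C9-N3. Within the hydrogen member, at the transition state of the hydrogen member, C9-N3 is further along than C6-N3. On position, the transition state is central in both members.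

I turn to the product side: the reaction energy in electronic energy at B3LYP-D3/TZVP in the gas phase (between the molecules of the two sides, each as the data set optimised it on its own) for the isopropenyl member, 6.7 kcal/mol, is lower than that for the hydrogen member, 10.4 kcal/mol.

Charges remain. At the substituted carbon, the charge on C6 at the transition state of the isopropenyl member, 0.00 e, is more positive than that at the transition state of the hydrogen member, -0.13 e. At nitrogen, the charge on N3 at the transition state of the hydrogen member, -0.32 e, is more positive than that at the transition state of the isopropenyl member, -0.40 e. At the methylene carbon, the charge on C7 at the transition state of the hydrogen member, -0.51 e, is more negative than that at the transition state of the isopropenyl member, -0.34 e. Which charge on C7 goes with the lower barrier here?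

In this pair the lower barrier in electronic energy at B3LYP-D3/TZVP in the gas phase goes with the less negative charge on C7 at the transition state.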